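The forecaster had the drawn structures, the bonds that change, the level and the medium, and it had no number from any calculation. What can be read from the drawing? The reaction is `COC[C@@H]1[C@H](C(=O)OC)[C@@H:2]2[N:6]=[N:3][C@@:9]1(C)[N:7]=[N:4]2>>COC[C@@H]1[C@H](C(=O)OC)[CH:2]=[N:6][N:3]=[C:9]1C.[N:4]#[N:7]`. As drawn, from left to right, this step is a retro-Diels-Alder loss of dinitrogen from the bicyclic adduct of an azine and an alkene. The reactant is a bicycle with C2 and C9 at the bridgeheads, and three bridges link them: the nitrogen pair N3 and N6, the nitrogen pair N4 and N7, and two saturated carbons that bear the methoxymethyl group and the ester group. C9 also carries a methyl group, and C2 carries a hydrogen. As drawn, C9-N7 and N4-C2 break, and N4 and N7 leave as dinitrogen. C9-N3 rises to a double bond, C2-N6 rises to a double bond, and N6-N3 drops to a single bond. The product ring is six-membered. The drawing says nothing on the height of the climb or on the look of the saddle point.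

The forecaster had to reason its way to both. The forecaster reasoned that the release of a very stable triple-bonded molecule should make the step strongly exothermic, and it concluded that the transition state should be early. Both breaking bonds were then expected to be stretched only moderately. The forecaster reasoned that the fully substituted C9 should let C9-N7 loosen a bit more readily, so it expected C9-N7 to be the longer of the two. The forecaster guessed a length for each bond on that footing. The forecaster judged that the growing nitrogen-nitrogen triple bond should stabilise the transition state, and it inferred a value for the barrier from that.

What marks the saddle point? The optimised structure has a single imaginary frequency of 522i cm-1. Which bonds move in that mode? Of the stretching of the two breaking bonds in the imaginary mode, C9-N7 makes up 47%.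

The opening question is how far C9-N7 has stretched. The calculation has C9-N7 at 1.49 Å at the reactant end of the path and C9-N7 at 1.82 Å at the transition state. The forecast of 2.12 Å for C9-N7 was 0.30 Å too long.

The same question goes to N4-C2. Here the structures show N4-C2 at 1.48 Å at the reactant end of the path and N4-C2 at 1.81 Å at the transition state. The forecast of 2.04 Å for N4-C2 was 0.23 Å too long.

How do the two stand beside each other? C9-N7 at the transition state, 1.82 Å, and N4-C2, 1.81 Å, are about the same.

Length alone leaves open how much bonding survives. By bond order is meant the Wiberg bond order in the IAO basis, by charge the IAO charge, at B3LYP-D3(BJ)/def2-SVP. In the two breaking bonds the saddle point holds a bond order of 0.55 for C9-N7 at the transition state and a bond order of 0.57 for N4-C2. Around the ring stand a bond order of 1.26 for C9-N3, a bond order of 1.28 for C2-N6 and a bond order of 1.54 for N6-N3. The departing pair has a bond order of 2.34 for N7-N4.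

What happens to the charge on the departing pair? N7 carries -0.12 e on N7 at the reactant end of the path and -0.06 e on N7 at the transition state. N4 carries -0.11 e on N4 at the reactant end of the path and -0.05 e on N4 at the transition state.

How far along the path does all this lie? On average the two breaking bonds stand at 42% of their change in bond order. The blind forecast that the transition state would be early does not hold: the saddle point is central. Along the path C9-N7 and N4-C2 change together, and along the path the bonds change in one stage.

That leaves the energies, and they need a stated footing. Barriers are counted from the minimum at the reactant end of the path; unless something else is named they are given in enthalpy, in the gas phase, at PBE0-D3(BJ)/def2-TZVP//B3LYP-D3(BJ)/def2-SVP. What is the balance between the two ends? The calculation arrives at a -34.8 kcal/mol reaction energy in enthalpy between the minima at the two ends of the path at PBE0-D3(BJ)/def2-TZVP//B3LYP-D3(BJ)/def2-SVP in the gas phase.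

And the climb to the saddle point? The path has a barrier in enthalpy above the minimum at the reactant end of the path at PBE0-D3(BJ)/def2-TZVP//B3LYP-D3(BJ)/def2-SVP in the gas phase that comes to 10.2 kcal/mol. The blind forecast of 21.0 kcal/mol for the barrier in enthalpy above the minimum at the reactant end of the path at PBE0-D3(BJ)/def2-TZVP//B3LYP-D3(BJ)/def2-SVP in the gas phase was 10.8 kcal/mol too high. For steps of this kind the more reliable ωB97M-V/def2-TZVP puts the reaction energy about 7 kcal/mol lower than PBE0-D3(BJ)/def2-TZVP does, which would make it about -42 kcal/mol in enthalpy for this step.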